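`C=CC[N+:5](=[CH2:8])[O-:3].O=[N+]([O-])[CH:6]=[CH2:4]`

The bonds to make are C8-C6 and O3-C4, and the reaction that has to make them is `C=CC[N+:5](=[CH2:8])[O-:3].O=[N+]([O-])[CH:6]=[CH2:4]>>C=CC[N:5]1[CH2:8][C@@H:6]([N+](=O)[O-])[CH2:4][O:3]1`. As drawn, from left to right, this step is a 1,3-dipolar cycloaddition of a nitrone to an alkene.

On the left stand two small molecules. The nitrone `C=CC[N+:5](=[CH2:8])[O-:3]` has a nitrogen, N5, that carries three things: the oxygen O3, a methylene end C8 joined to it by a double bond, and an allyl group. As drawn, N5 has the formal positive charge and O3 the formal negative charge, and the reacting stretch of this partner runs C8, N5, O3. The alkene `[CH2:4]=[CH:6][N+](=O)[O-]` is nitroethene: two carbons, C6 and C4, joined by a double bond. C6 bears the nitro group and one hydrogen; C4 is a methylene end with two hydrogens and no substituent.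

Now read the atoms across. The methylene end C8 of the nitrone meets C6, the carbon with the nitro group, and O3 meets the methylene end C4. C8-C6 forms and O3-C4 forms, the two new bonds of the step. C8-N5 drops to a single bond, and C6-C4 drops to a single bond. N5-O3 is drawn as a single bond on both sides of the arrow. The formal charges on N5 and O3 are gone in the product, while those drawn within the nitro group stay. No atom leaves and none is added.

The product `C=CC[N:5]1[CH2:8][C@@H:6]([N+](=O)[O-])[CH2:4][O:3]1` holds a ring of five atoms, in the order N5, C8, C6, C4, O3, with the nitrogen and the oxygen as neighbours. C8 and C4 are ring methylene groups. C6 carries the nitro group and is a stereocentre, drawn with one definite configuration. N5 keeps the allyl group, whose own carbon-carbon double bond is drawn unchanged on both sides. Among the reacting atoms, then, the substituents are the allyl group on N5 and the nitro group on C6, and C8, C4 and O3 carry none. At the saddle point the reacting atoms form a ring of five atoms, and the shape is exo.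

A bond's progress is the share made of its change in Wiberg bond order from end to end of the path; the energies, electronic, in the gas phase, at B3LYP-D3(BJ)/def2-SVP, count from the complex of the two partners. 8.2 kcal/mol is the barrier, -23.8 kcal/mol the reaction energy. At the saddle point C8-C6 measures 2.28 Å (bond order 0.32) and O3-C4 measures 1.93 Å (bond order 0.46). At the saddle point the two forming bonds have come 38% of their way on the mean; its class, 415 steps computed alike, has a median of 39%, with eight of ten from 30% to 42%: this step lies inside that span. Of these steps the half with a reaction energy of -20.9 kcal/mol or under has its saddle points at a median of 37%, the other half at 41%: in this class the bonds have come less far at the saddle points of the more downhill steps; this step is of the more downhill half. Beside two other classes computed alike, from the most downhill on, each with its median reaction energy and the median of how far the bonds have come at its saddle points: 118 steps of the kind a 1,3-dipolar cycloaddition of a nitrile oxide to an alkyne: -76.2 kcal/mol, 18%; this step's own class, 415 steps: -20.9 kcal/mol, 39%; 71 steps of the kind a 1,3-dipolar cycloaddition of nitrous oxide to an alkene: +0.9 kcal/mol, 42%. In this step's class the bonds have come within 9 points of the class's median in eight of ten or more of the steps: so much to allow for on a next step of the class; less far the more downhill that next step is. At the more reliable ωB97M-V/def2-TZVP the median reaction energy for the 1,3-dipolar cycloaddition of nitrous oxide to an alkene would be about -5 kcal/mol in place of +0.9 kcal/mol, so over half of the steps counted for it are downhill, not uphill.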